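We have one step on the board, `Br[C:3]#[N+:7][O-:5].c1cc([C:2]2=[CH:9]CCC2)ccn1>>Br[C:3]1=[N:7][O:5][C@@H:9]2CCC[C@:2]12c1ccncc1`, and we begin with the groups around the reacting atoms. On the left-hand partner a bromine sits on C3, and C3 is triply bonded to N7, which carries the positive charge and bears O5 with the negative one. The other partner is a five-membered carbon ring that contains the double bond C2-C9. C2 carries a pyridine ring, attached through the carbon opposite its nitrogen, and C9 carries a hydrogen. On the right, two new bonds have formed, C3-C2 and O5-C9, and C2-C9 drops to a single bond. C3-N7 is drawn triple on the left and double on the right. The new ring has five atoms: C3, N7, O5, C9 and C2. The bromine stays on C3 and the pyridine ring stays on C2. As drawn, from left to right, this step is a 1,3-dipolar cycloaddition of a nitrile oxide to an alkene.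

What is open? How high is the barrier of this step, in which kind of energy do we quote it, and from which starting point do we count it? Our convention comes first: the level is ωB97M-V/def2-TZVP//B3LYP-D3(BJ)/def2-SVP in the gas phase, the energies are given in electronic energy and a barrier is counted from the separated molecules, unless something else is named. For the step as drawn, the calculation gives an 8.1 kcal/mol barrier in electronic energy above the separated molecules at ωB97M-V/def2-TZVP//B3LYP-D3(BJ)/def2-SVP in the gas phase.

Now we walk through the kinds of energy. Zero-point energy is the vibrational energy that a molecule keeps even at absolute zero. With that term included, we reach an 8.6 kcal/mol barrier in electronic energy with zero-point energy above the separated molecules at ωB97M-V/def2-TZVP//B3LYP-D3(BJ)/def2-SVP in the gas phase. Enthalpy brings us to a 7.9 kcal/mol barrier in enthalpy above the separated molecules at ωB97M-V/def2-TZVP//B3LYP-D3(BJ)/def2-SVP in the gas phase. Moving on to free energy, we write a 21.4 kcal/mol barrier in free energy (harmonic, 1 atm) above the separated molecules at ωB97M-V/def2-TZVP//B3LYP-D3(BJ)/def2-SVP in the gas phase. The treatment of the low modes is the next choice, and here we have a 21.5 kcal/mol barrier in free energy (low modes after Grimme, 1 atm) above the separated molecules at ωB97M-V/def2-TZVP//B3LYP-D3(BJ)/def2-SVP in the gas phase. Then comes the standard state. The harmonic treatment now stands at a 19.5 kcal/mol barrier in free energy (harmonic, 1 M) above the separated molecules at ωB97M-V/def2-TZVP//B3LYP-D3(BJ)/def2-SVP in the gas phase. The low-mode treatment on this standard state gives a 19.7 kcal/mol barrier in free energy (low modes after Grimme, 1 M) above the separated molecules at ωB97M-V/def2-TZVP//B3LYP-D3(BJ)/def2-SVP in the gas phase.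

Every count so far starts from the separated molecules. What do we get if we start from the complex of the two partners, the minimum at the reactant end of the path? There the calculation has a 14.2 kcal/mol barrier in electronic energy above the complex of the two partners at ωB97M-V/def2-TZVP//B3LYP-D3(BJ)/def2-SVP in the gas phase. The free-energy count from that complex comes to a 17.5 kcal/mol barrier in free energy (harmonic, 1 M) above the complex of the two partners at ωB97M-V/def2-TZVP//B3LYP-D3(BJ)/def2-SVP in the gas phase. How far apart do the two zeros lie? Counted from the complex of the two partners the barrier in electronic energy at B3LYP-D3(BJ)/def2-SVP in the gas phase is 8.2 kcal/mol higher than counted from the separated molecules. Keep basis-set superposition in mind: with a double-zeta basis, partners that sit close use each other's basis functions, so the complex and the saddle point both come out a few kcal/mol too low relative to the separated molecules.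

Where does the step lead? The path has a reaction energy that comes to -42.1 kcal/mol in electronic energy between the minima at the two ends of the path at B3LYP-D3(BJ)/def2-SVP in the gas phase. The step ends with a reaction energy that comes to -52.2 kcal/mol in electronic energy between the minima at the two ends of the path at ωB97M-V/def2-TZVP//B3LYP-D3(BJ)/def2-SVP in the gas phase.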